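What is the barrier of the step `C/[N+:5]([O-:9])=[CH:8]/c1ccc(Cl)cc1.C[C:2]#[C:4]Br>>C[N:5]1[O:9][C:2](C)=[C:4](Br)[C@@H:8]1c1ccc(Cl)cc1`, given that one saddle point can be quoted as several different numbers?

In the left-hand molecule, N5 carries a methyl group and a formal positive charge, and O9, bonded to N5, carries a formal negative charge. C8, doubly bonded to N5, bears a hydrogen and a para-chlorophenyl group. In the other molecule, C2 and C4 are joined by a triple bond; C2 bears a methyl group and C4 a bromine. As drawn, two bonds form, C8-C4 and O9-C2, and they close a ring of five atoms: N5, O9, C2, C4 and C8. C8-N5 drops to a single bond, and C4-C2 is a double bond in the product.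

As drawn, from left to right, this step is a 1,3-dipolar cycloaddition of a nitrone to an alkyne.

How high does the saddle point stand, and how far does that number move with the kind of energy, the level of theory and the medium?

What follows is electronic energy at ωB97M-V/def2-TZVP on geometries from B3LYP-D3(BJ)/def2-SVP in the gas phase, with each barrier counted from the separated molecules, wherever nothing else is named.

On that footing, the step has a barrier that comes to 14.0 kcal/mol above the separated molecules, in electronic energy at ωB97M-V/def2-TZVP//B3LYP-D3(BJ)/def2-SVP in the gas phase.

Take the kinds of energy in turn, beginning with zero-point energy, where the calculation arrives at a barrier that comes to 14.8 kcal/mol above the separated molecules, in electronic energy with zero-point energy at ωB97M-V/def2-TZVP//B3LYP-D3(BJ)/def2-SVP in the gas phase.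

The enthalpy of activation is the difference in enthalpy between the transition state and the separated reactants. For this step it appears as a barrier that comes to 14.4 kcal/mol above the separated molecules, in enthalpy at ωB97M-V/def2-TZVP//B3LYP-D3(BJ)/def2-SVP in the gas phase.

Free energy is the next kind, and its harmonic form yields a barrier that comes to 26.7 kcal/mol above the separated molecules, in free energy (harmonic, 1 atm) at ωB97M-V/def2-TZVP//B3LYP-D3(BJ)/def2-SVP in the gas phase.

The treatment of the low modes comes next, with a barrier that comes to 27.6 kcal/mol above the separated molecules, in free energy (low modes after Grimme, 1 atm) at ωB97M-V/def2-TZVP//B3LYP-D3(BJ)/def2-SVP in the gas phase.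

What does the standard state do? The harmonic treatment now gives a barrier that comes to 24.8 kcal/mol above the separated molecules, in free energy (harmonic, 1 M) at ωB97M-V/def2-TZVP//B3LYP-D3(BJ)/def2-SVP in the gas phase.

The low-mode treatment, for its part, comes to a barrier that comes to 25.7 kcal/mol above the separated molecules, in free energy (low modes after Grimme, 1 M) at ωB97M-V/def2-TZVP//B3LYP-D3(BJ)/def2-SVP in the gas phase.

What happens when the geometries stay and the method of the energy is exchanged? Keeping the structures of the saddle point and of the minima on both sides as B3LYP-D3(BJ)/def2-SVP gave them, the barrier in electronic energy above the separated molecules in the gas phase is 9.7 kcal/mol at B3LYP-D3(BJ)/def2-SVP, 18.6 kcal/mol at B3LYP/6-31G(d), 8.5 kcal/mol at B3LYP-D3(BJ)/6-31G(d), 17.3 kcal/mol at ωB97X-D/def2-TZVP and 14.0 kcal/mol at ωB97M-V/def2-TZVP.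

The medium is the last setting to vary. At B3LYP-D3(BJ)/def2-SVP, in electronic energy, the SMD (solvation model based on density) continuum model of acetonitrile in place of the gas phase raises the barrier, counted from the separated molecules, by 3.0 kcal/mol. For the other solvent, at B3LYP-D3(BJ)/def2-SVP, in electronic energy, the SMD (solvation model based on density) continuum model of toluene in place of the gas phase raises the barrier, counted from the separated molecules, by 2.1 kcal/mol.

Where does the step lead?

The path has a reaction energy of -39.8 kcal/mol between the minima at the two ends of the path, in electronic energy at B3LYP-D3(BJ)/def2-SVP in the gas phase.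

The step has a reaction energy of -46.0 kcal/mol between the minima at the two ends of the path, in electronic energy at ωB97M-V/def2-TZVP//B3LYP-D3(BJ)/def2-SVP in the gas phase.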